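Two bonds have to be made in `CS(=O)(=O)[N:3]=[N+:4]=[N-:5].COC(=O)C[C:9]#[CH:6]>>COC(=O)C[c:9]1[n:3](S(C)(=O)=O)[n:4][n:5][cH:6]1`: N3-C9 and N5-C6. Nothing is drawn as breaking outright, but N4-N5 and C9-C6 both end up as bonds of the new ring. N3 carries the sulfonyl group, C9 carries the methylene that leads to the ester group, and C6 is the end carbon with its hydrogen. The product holds a five-membered ring. The step drawn here, read from left to right, is a 1,3-dipolar cycloaddition of an azide to an alkyne.

How high is the climb to the saddle point? Which kind of energy stands behind the figure, and where does the count begin? One saddle point carries several correct figures, so the convention has to come before any of them. Here, unless the sentence names something else, read every energy as electronic energy at ωB97M-V/def2-TZVP on geometries from B3LYP-D3(BJ)/def2-SVP in the gas phase and every barrier as measured from the separated molecules. Starting from the bare electronic energy, the calculation finds a barrier of 14.0 kcal/mol above the separated molecules, in electronic energy at ωB97M-V/def2-TZVP//B3LYP-D3(BJ)/def2-SVP in the gas phase.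

Now the corrections, one at a time. With the zero-point term in place, the step has a barrier of 15.1 kcal/mol above the separated molecules, in electronic energy with zero-point energy at ωB97M-V/def2-TZVP//B3LYP-D3(BJ)/def2-SVP in the gas phase. The enthalpy of activation is the heat that has to be put in at constant pressure to take the starting molecules to the saddle point. For this step the calculation has a barrier of 14.5 kcal/mol above the separated molecules, in enthalpy at ωB97M-V/def2-TZVP//B3LYP-D3(BJ)/def2-SVP in the gas phase. Free energy comes next, with a barrier of 29.7 kcal/mol above the separated molecules, in free energy (harmonic, 1 atm) at ωB97M-V/def2-TZVP//B3LYP-D3(BJ)/def2-SVP in the gas phase. Grimme's handling of the low modes gives a barrier of 29.6 kcal/mol above the separated molecules, in free energy (low modes after Grimme, 1 atm) at ωB97M-V/def2-TZVP//B3LYP-D3(BJ)/def2-SVP in the gas phase. A change of standard state leaves a barrier of 27.7 kcal/mol above the separated molecules, in free energy (low modes after Grimme, 1 M) at ωB97M-V/def2-TZVP//B3LYP-D3(BJ)/def2-SVP in the gas phase.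

All of these count from the separated molecules. The two partners also form a complex, the minimum at the reactant end of the path, and a chemist can start the count there. From that minimum the calculation has a barrier of 23.5 kcal/mol above the complex of the two partners, in electronic energy at ωB97M-V/def2-TZVP//B3LYP-D3(BJ)/def2-SVP in the gas phase. The free-energy counterpart is a barrier of 25.2 kcal/mol above the complex of the two partners, in free energy (low modes after Grimme, 1 atm) at ωB97M-V/def2-TZVP//B3LYP-D3(BJ)/def2-SVP in the gas phase. Set side by side, counted from the complex of the two partners the barrier in electronic energy at B3LYP-D3(BJ)/def2-SVP in the gas phase is 13.5 kcal/mol higher than counted from the separated molecules. The depth of the complex is no sharp number here: in a double-zeta basis close partners borrow each other's basis functions, and that lowers both the complex and the transition state by a few kcal/mol against the separated molecules.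

Where does the step lead? The path closes with a -61.4 kcal/mol reaction energy between the minima at the two ends of the path, in electronic energy at ωB97M-V/def2-TZVP//B3LYP-D3(BJ)/def2-SVP in the gas phase. The geometry method returns a -61.1 kcal/mol reaction energy between the minima at the two ends of the path, in electronic energy at B3LYP-D3(BJ)/def2-SVP in the gas phase.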